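`O=C(C(F)(F)F)[C:10](/[CH:7]=[CH:3]\[CH:1]=[CH2:9])=[C:2]=[O:8]`

Which bonds change in this step, what separates its barrier at two levels of calculation, and what allowance does that give for a next step of the same class? As drawn, C10 carries three groups: a carbonyl group that bears the trifluoromethyl group, the carbon chain that begins at C7, and the ketene carbon C2, to which C10 is doubly bonded, while C2 in turn holds O8 by a double bond: `O=C(C(F)(F)F)[C:10](/[CH:7]=[CH:3]\[CH:1]=[CH2:9])=[C:2]=[O:8]>>O=C(C(F)(F)F)[C:10]1=[CH:7][CH:3]=[CH:1][CH2:9][C:2]1=[O:8]`. The step drawn here, read from left to right, is a six-electron ring closure of a dienylketene to a cyclohexa-2,4-dienone.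

In the reactant the chain from C10 runs through C7, C3 and C1 to C9. Its double bonds are C7-C3 and C1-C9, joined by the single bond C3-C1. C7, C3 and C1 each carry one hydrogen, and C9 is a methylene end with two. The double bond C7-C3 is drawn with C10 and C1 on the same side. The carbonyl group with the trifluoromethyl group stays on C10 on both sides of the arrow, and none of its bonds is among those that change.

C2-C9 forms, joining the ketene carbon to the methylene end. C2-C10 drops to a single bond, as do C7-C3 and C1-C9. C10-C7 rises to a double bond, and so does C3-C1. The bond from C2 to O8 is drawn double on both sides of the arrow. The new ring is six-membered and is built from C2, C9, C1, C3, C7 and C10; in it C2 is a ketone carbon bearing O8, and C9 is a methylene between C2 and C1.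

Gas phase, electronic energies, barriers from the reactant at its lowest located minimum; the geometries come from B3LYP-D3(BJ)/def2-SVP. From B3LYP/def2-SVP to B3LYP-D3(BJ)/def2-SVP this step's barrier goes from 12.1 kcal/mol to 10.3 kcal/mol: by -1.8 kcal/mol. Among the 63 steps of its class computed alike the median move is -1.8 kcal/mol; between -3.5 kcal/mol and -1.3 kcal/mol lie eight of ten: this step lies inside that span. For a next step of this class computed alike: add the class's median to the barrier at B3LYP/def2-SVP and allow for 1.7 kcal/mol: so near the sum came to the barrier at B3LYP-D3(BJ)/def2-SVP in eight of ten or more of these steps. For this step the sum is 10.3 kcal/mol and the barrier at B3LYP-D3(BJ)/def2-SVP 10.3 kcal/mol: 0.0 kcal/mol apart, within the allowance.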